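`CC[C:9]#[N+:8][N-:7]C.FC[C:3]#[CH:5]>>CC[c:9]1[n:8][n:7](C)[c:3](CF)[cH:5]1`

`C[N-:7][N+:8]#[C:9]C(F)(F)F.FC[C:3]#[CH:5]>>C[n:7]1[n:8][c:9](C(F)(F)F)[cH:5][c:3]1CF`

Each of the two reactions drawn here, read from left to right, is a 1,3-dipolar cycloaddition of a nitrile imine to an alkyne.

Same in both reactions: the alkyne and the reacting skeleton of the nitrile imine. The alkyne is a terminal one, with C5 carrying its hydrogen and C3 carrying a fluoromethyl group. In the nitrile imine, C9 is triply bonded to N8, which has the formal plus charge, and N7 is singly bonded to N8 and has the formal minus charge and a methyl group. Two bonds form: C9-C5 and N7-C3. No bond breaks in either drawing. The C5-C3 triple bond and the C9-N8 triple bond each end up as bonds of the new ring, and the products are drawn with no formal charges.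

The one change is the group on C9: an ethyl group in the ethyl member, a trifluoromethyl group in the trifluoromethyl member. It sits directly on C9, an atom that takes on a new bond. Each product is a pyrazole, a ring of five atoms running N7, N8, C9, C5, C3. N7 keeps its methyl group, C3 its fluoromethyl group and C5 its hydrogen, and C9 keeps the group that defines the member.

Every barrier below is an electronic energy in the gas phase; the two barriers have the same kind of zero: the separated molecules; which barrier is the lower is said only for gaps over 1.0 kcal/mol; no structure is optimised anew for either level: the geometries are those of B3LYP-D3(BJ)/def2-SVP.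

At M06-2X/def2-TZVP the calculation gives 5.2 kcal/mol for the ethyl member and 7.5 kcal/mol for the trifluoromethyl member, a gap of 2.3 kcal/mol with the ethyl member as the lower.

The barriers at ωB97M-V/def2-TZVP are 4.0 kcal/mol for the ethyl member and 6.0 kcal/mol for the trifluoromethyl member; the gap is 2.0 kcal/mol, and the lower barrier is the ethyl member's.

Set against M06-2X/def2-TZVP, ωB97M-V/def2-TZVP moves the ethyl member's barrier by -1.2 kcal/mol and the trifluoromethyl member's by -1.5 kcal/mol; with its sign, as the trifluoromethyl member's barrier less the ethyl member's, the gap reads +2.3 kcal/mol and then +2.0 kcal/mol: a move of 0.3 kcal/mol.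

Across 209 counted pairs of 212 reactions in this class, by size, the median move is 1.5 kcal/mol for a barrier and 0.2 kcal/mol for a gap, and eight gaps of ten move by 0.4 kcal/mol or less; of the 122 pairs whose gap is called at M06-2X/def2-TZVP, the order at ωB97M-V/def2-TZVP is the same in 111, the reverse in none and too close to call in 11; this pair is one of those counted.

Should a further pair of this class come up, the gap at M06-2X/def2-TZVP carries over to ωB97M-V/def2-TZVP as it is, within 0.4 kcal/mol in eight cases of ten; against a gap's 0.2 kcal/mol, a barrier's own median move is 1.5 kcal/mol: twice as much or more; how true either level is lies outside these numbers.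

With 0.3 kcal/mol, the move of this pair's gap lies within the allowance of 0.4 kcal/mol; the ethyl member has the lower barrier at M06-2X/def2-TZVP and at ωB97M-V/def2-TZVP alike: the order holds.

How often such an estimate holds was counted on some computed cases of the class; for further cases it may hold less often.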